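`CS[C:6](=[S:3])[O:9][c:2]1ccc(-c2ccccc2)cc1`

C2-S3 forms and C2-O9 breaks in this reaction on the board: `CS[C:6](=[S:3])[O:9][c:2]1ccc(-c2ccccc2)cc1>>CS[C:6]([S:3][c:2]1ccc(-c2ccccc2)cc1)=[O:9]`. We read it from left to right. As drawn, from left to right, this step is a 1,3 shift of an aryl group from oxygen to sulfur in O-aryl thiono compounds.

Now let us look at what surrounds those atoms. C2 is a ring carbon, and its ring carries a phenyl group at the position opposite C2. O9 and S3 are both bonded to C6, which also bears a methylthio group. C6 keeps both of these neighbours from one side of the arrow to the other, but the drawing swaps their bond types: O9-C6 rises to a double bond and C6-S3 drops to a single bond. So the ring carbon has to pass from oxygen to sulfur across the C6 unit.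

What does the saddle point look like? We start from C2-O9 measuring 1.40 Å at the reactant end of the path, and the other side of the arrow has C2-S3 measuring 1.78 Å at the product end of the path. The optimised transition state has lengths of 2.31 Å for C2-S3 and 1.87 Å for C2-O9 at the transition state.

For the bookkeeping on these bonds, bond orders are Wiberg bond orders in the IAO basis and charges are IAO charges, at B3LYP-D3(BJ)/def2-SVP. The two bonds on C2 show a C2-S3 bond order of 0.52 at the transition state and a C2-O9 bond order of 0.42. Which of them has come further? C2-S3 stands at 51% of its change in bond order, and C2-O9 stands at 55% of its change in bond order. C2-O9 and C2-S3 are about equally far along at the transition state.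

What about the two bonds at C6? The same structure has an O9-C6 bond order of 1.43 at the transition state and a C6-S3 bond order of 1.32.

Where does this point lie between reactant and product? The two forming and breaking bonds have made 53% of their change in bond order on average. This is a central transition state, with a synchronicity of 0.96 at the transition state. Does the path pause anywhere on its way across? The path has a single stage.

Where does charge go while the ring carbon passes between the two heteroatoms? We take each atom in turn and compare its two ends of the question. For the ring carbon, the calculation has 0.19 e on C2 at the reactant end of the path and 0.16 e on C2 at the transition state. The departing oxygen has -0.29 e on O9 at the reactant end of the path and -0.37 e on O9 at the transition state. The receiving sulfur has -0.15 e on S3 at the reactant end of the path and -0.04 e on S3 at the transition state.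

That leaves the energy, and we need the terms for it. Here the level is ωB97M-V/def2-TZVP//B3LYP-D3(BJ)/def2-SVP in the gas phase, energies are told in free energy (harmonic, 1 M) and a barrier is measured from the minimum at the reactant end of the path, save where something else is named. How high is the climb to this saddle point? The calculation arrives at a 41.6 kcal/mol barrier at ωB97M-V/def2-TZVP//B3LYP-D3(BJ)/def2-SVP in the gas phase, in free energy (harmonic, 1 M), above the minimum at the reactant end of the path. And where does the step end? The thiol ester side of the arrow comes with a reaction energy of -15.7 kcal/mol at ωB97M-V/def2-TZVP//B3LYP-D3(BJ)/def2-SVP in the gas phase, in free energy (harmonic, 1 M), between the minima at the two ends of the path.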